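Student: When somebody quotes a barrier for this step, how far does the number depend on the level that was used?

Tutor: Start with the structures. The first molecule, `O=C[N:9]=[CH2:1]`, has a terminal methylene carbon, C1, doubly bonded to N9, and N9 carries a formyl group. The second, `C[CH2:3][CH2:7][OH:8]`, is a chain: a methyl group sits on C3, C3 is bonded to C7, C7 bears O8, and O8 holds H8. On the product side stand `[O:8]=[CH2:7]` and `C[CH2:3][CH2:1][NH:9]C=O`. Compare the two sides bond by bond. C3-C1 forms and H8-N9 forms. C7-C3 breaks and O8-H8 breaks. C7-O8 rises to a double bond, and C1-N9 drops to a single bond. So the ethyl part of the alcohol and its hydroxyl hydrogen are handed across the carbon-nitrogen double bond, and what remains of the alcohol leaves as the small carbonyl compound. At the saddle point the reacting atoms C1, C3, C7, O8, H8 and N9 form a ring of six atoms.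

Now the energies, and a word on conventions: unless something else is named, an energy here is an electronic energy at B3LYP-D3(BJ)/def2-SVP in the gas phase, and a barrier is counted from the separated molecules. The saddle point and the minima on both sides were optimised at B3LYP-D3(BJ)/def2-SVP; the other levels are single points on those geometries.

How high is the saddle point above the two molecules? The optimisation's own level yields a 53.8 kcal/mol barrier in electronic energy above the separated molecules at B3LYP-D3(BJ)/def2-SVP in the gas phase. Where do the products lie? The answer is a reaction energy in electronic energy between the separate, relaxed molecules of the two sides at B3LYP-D3(BJ)/def2-SVP in the gas phase that comes to -20.5 kcal/mol.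

What happens when the dispersion term is left out? The single points give a 60.3 kcal/mol barrier in electronic energy above the separated molecules at B3LYP/def2-SVP//B3LYP-D3(BJ)/def2-SVP in the gas phase. For the term itself, at B3LYP-D3(BJ)/def2-SVP, in electronic energy, the D3(BJ) dispersion term lowers the barrier, counted from the separated molecules, by 6.5 kcal/mol. The products then come with a reaction energy in electronic energy between the separate, relaxed molecules of the two sides at B3LYP/def2-SVP//B3LYP-D3(BJ)/def2-SVP in the gas phase that comes to -19.0 kcal/mol.

And the third level? There the calculation finds a 65.4 kcal/mol barrier in electronic energy above the separated molecules at ωB97M-V/def2-TZVP//B3LYP-D3(BJ)/def2-SVP in the gas phase, beside a reaction energy in electronic energy between the separate, relaxed molecules of the two sides at ωB97M-V/def2-TZVP//B3LYP-D3(BJ)/def2-SVP in the gas phase that comes to -17.4 kcal/mol. As for the shift against the geometry's own level, going from B3LYP-D3(BJ)/def2-SVP to ωB97M-V/def2-TZVP//B3LYP-D3(BJ)/def2-SVP, in electronic energy in the gas phase, raises the barrier, counted from the separated molecules, by 11.6 kcal/mol.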